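Notes to self on one step, as drawn: `CN(C)/[N:9]=[C:1](\C)[C:7](C)=O>>CN(C)/[N+:9]([C:7](C)=O)=[C-:1]\C`.

First thought on seeing the structures: the forecaster pictured the acetyl carbon C7 crossing from C1 to the neighbouring N9 through a bridged arrangement, with C7 partly bonded to both atoms at once. The forecaster reasoned that an acyl group could migrate this way, since its carbonyl pi system could accept some electron density from the migration terminus while the old bond loosened.

Now the two drawn ends. In the reactant, C1 is doubly bonded to N9 and carries a methyl group and the acetyl group, whose carbonyl carbon is C7. N9 carries the dimethylamino group. No atom of the reactant has a formal charge. In the product, C7-N9 is the new bond and C7-C1 is lost. C1 now has a formal negative charge and holds only its methyl group besides N9. N9 has a formal positive charge and bears both the acetyl group and the dimethylamino group.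

The forecaster thought the cost of this separation of charge would decide everything. The carbanion at C1 should have nothing to stabilise it beyond conjugation through the iminium, a premise that is probably mistaken, since its lone pair lies at right angles to the pi bond and is stabilised inductively instead. The forecaster supposed that the dimethylamino and acetyl groups on N9 should each help the cationic nitrogen a little (mistakenly for the acetyl group, which withdraws electrons and destabilises it), yet that neither should offset the price of a naked carbanion. The step should therefore be strongly endothermic.

The forecaster concluded that the transition state should resemble the product and so be late. It expected C7-N9 to be well on the way to its final length and C7-C1 to be substantially stretched. The forecaster expected the barrier to stand somewhat above the reaction energy, since the bridged geometry should also distort the acetyl carbon and disrupt conjugation.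

Now the calculation. What follows is electronic energy at ωB97M-V/def2-TZVP on geometries from B3LYP-D3(BJ)/def2-SVP in the gas phase wherever nothing else is named, with each barrier counted from the minimum at the reactant end of the path. For the two ends of the path, the calculation gives a reaction energy of 35.1 kcal/mol in electronic energy between the minima at the two ends of the path at ωB97M-V/def2-TZVP//B3LYP-D3(BJ)/def2-SVP in the gas phase.

And the saddle point itself? On the geometries optimised at B3LYP-D3(BJ)/def2-SVP, the saddle point's and those of the minima on both sides, the barrier in electronic energy above the minimum at the reactant end of the path in the gas phase comes to 61.8 kcal/mol at B3LYP-D3(BJ)/def2-SVP, 58.4 kcal/mol at M06-2X/def2-TZVP and 58.1 kcal/mol at ωB97M-V/def2-TZVP. The blind forecast of 55.0 kcal/mol for the barrier in electronic energy above the minimum at the reactant end of the path at ωB97M-V/def2-TZVP//B3LYP-D3(BJ)/def2-SVP in the gas phase lies 3.1 kcal/mol under the calculated value.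

Geometry next, starting with the bond that forms. The path ends with C7-N9 measuring 1.45 Å at the product end of the path, and the optimised saddle point has C7-N9 measuring 1.54 Å at the transition state. The forecast of 1.75 Å for C7-N9 is 0.21 Å longer than the calculated value.

Over on the bond that breaks, the path opens with C7-C1 measuring 1.50 Å at the reactant end of the path, and the saddle point has C7-C1 measuring 1.79 Å at the transition state. The forecast of 1.98 Å for C7-C1 is 0.19 Å longer than the calculated value.

Lengths alone leave open how far each bond has come, so on to bond orders. The bond orders are of Wiberg's kind, in the IAO basis and the charges are IAO charges, at B3LYP-D3(BJ)/def2-SVP. The saddle point carries a C7-N9 bond order of 0.73 at the transition state and a C7-C1 bond order of 0.50. Put as progress along the path, C7-N9 stands at 74% of its change in bond order. For the other bond, C7-C1 stands at 52% of its change in bond order. At the transition state, C7-C1 is less advanced than C7-N9. Averaging the pair, the two forming and breaking bonds have made 63% of their change in bond order on average at the transition state. The same structure has a synchronicity of 0.83 at the transition state. On the look of the saddle point, the blind forecast that the transition state would be late holds: this is a late transition state.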